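Which number is meant by the barrier of the step `Cc1ccc[n:3]c1.C=C[CH2:1][Cl:8]>>C=C[CH2:1][n+:3]1cccc(C)c1.[Cl-:8]`? As drawn, N3 is the ring nitrogen of a pyridine ring with a methyl group on the ring, and one ring carbon lies between N3 and the carbon that bears this methyl group. C1 is a methylene carbon that carries Cl8 and is joined to a vinyl group. N3-C1 forms and C1-Cl8 breaks, and the neutral reactants become a cation with a formal positive charge on N3 and a chloride anion.

As drawn, from left to right, this step is a Menshutkin-type alkylation of an azine at nitrogen by an alkyl halide.

The forecaster reasoned that the vinyl group beside C1 should lower the barrier relative to a saturated primary chloride. It thought the methyl group a mild donor that would raise the nucleophilicity of N3 slightly. The forecaster judged chloride a reasonable but not excellent leaving group. It expected the acetonitrile continuum to stabilise the dipolar transition state and the free ions still more. The forecaster concluded that the barrier would be typical of amine alkylations with activated halides in polar media. The forecaster weighed the lost carbon-chlorine bond and the charge separation against the new carbon-nitrogen bond and expected the solvated free ions to lie below the neutral reactants.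

For the numbers, barriers are counted from the separated molecules; unless something else is named they are given in electronic energy, in a conductor-like polarizable continuum model of acetonitrile, at ωB97M-V/def2-TZVP//B3LYP-D3(BJ)/ma-def2-SVP (with p functions on hydrogen); the geometries were optimised in that medium too. The saddle point of this step stands at a barrier in electronic energy above the separated molecules at ωB97M-V/def2-TZVP//B3LYP-D3(BJ)/ma-def2-SVP (with p functions on hydrogen) in a conductor-like polarizable continuum model of acetonitrile that comes to 16.6 kcal/mol. For the height of that climb, the blind forecast of 21.0 kcal/mol for the barrier in electronic energy above the separated molecules at ωB97M-V/def2-TZVP//B3LYP-D3(BJ)/ma-def2-SVP (with p functions on hydrogen) in a conductor-like polarizable continuum model of acetonitrile came out 4.4 kcal/mol too high.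

Zero-point energy is the vibrational energy that a molecule keeps even in its lowest vibrational state. Including it, the calculation arrives at a barrier in electronic energy with zero-point energy above the separated molecules at ωB97M-V/def2-TZVP//B3LYP-D3(BJ)/ma-def2-SVP (with p functions on hydrogen) in a conductor-like polarizable continuum model of acetonitrile that comes to 16.8 kcal/mol. Enthalpy comes next, with a barrier in enthalpy above the separated molecules at ωB97M-V/def2-TZVP//B3LYP-D3(BJ)/ma-def2-SVP (with p functions on hydrogen) in a conductor-like polarizable continuum model of acetonitrile that comes to 17.1 kcal/mol. Turning to free energy, the saddle point has a barrier in free energy (harmonic, 1 atm) above the separated molecules at ωB97M-V/def2-TZVP//B3LYP-D3(BJ)/ma-def2-SVP (with p functions on hydrogen) in a conductor-like polarizable continuum model of acetonitrile that comes to 27.3 kcal/mol. Going from electronic energy to free energy (harmonic, 1 atm) at B3LYP-D3(BJ)/ma-def2-SVP (with p functions on hydrogen) in a conductor-like polarizable continuum model of acetonitrile raises the barrier, counted from the separated molecules, by 10.7 kcal/mol. Treating the low modes separately yields a barrier in free energy (low modes after Grimme, 1 atm) above the separated molecules at ωB97M-V/def2-TZVP//B3LYP-D3(BJ)/ma-def2-SVP (with p functions on hydrogen) in a conductor-like polarizable continuum model of acetonitrile that comes to 28.6 kcal/mol. The standard state is the remaining choice, and the harmonic treatment then has a barrier in free energy (harmonic, 1 M) above the separated molecules at ωB97M-V/def2-TZVP//B3LYP-D3(BJ)/ma-def2-SVP (with p functions on hydrogen) in a conductor-like polarizable continuum model of acetonitrile that comes to 25.4 kcal/mol. The treatment of the low modes, on that same standard state, comes to a barrier in free energy (low modes after Grimme, 1 M) above the separated molecules at ωB97M-V/def2-TZVP//B3LYP-D3(BJ)/ma-def2-SVP (with p functions on hydrogen) in a conductor-like polarizable continuum model of acetonitrile that comes to 26.7 kcal/mol.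

Where does the step lead? The step closes with a reaction energy of -12.7 kcal/mol in electronic energy between the separate, relaxed molecules of the two sides at ωB97M-V/def2-TZVP//B3LYP-D3(BJ)/ma-def2-SVP (with p functions on hydrogen) in a conductor-like polarizable continuum model of acetonitrile. On that energy, the blind forecast of -8.0 kcal/mol for the reaction energy in electronic energy between the separate, relaxed molecules of the two sides at ωB97M-V/def2-TZVP//B3LYP-D3(BJ)/ma-def2-SVP (with p functions on hydrogen) in a conductor-like polarizable continuum model of acetonitrile came out 4.7 kcal/mol too high. The path ends with a reaction energy of -15.7 kcal/mol in electronic energy between the minima at the two ends of the path at ωB97M-V/def2-TZVP//B3LYP-D3(BJ)/ma-def2-SVP (with p functions on hydrogen) in a conductor-like polarizable continuum model of acetonitrile. The same two minima also show a reaction energy of -23.0 kcal/mol in electronic energy between the minima at the two ends of the path at B3LYP-D3(BJ)/ma-def2-SVP (with p functions on hydrogen) in a conductor-like polarizable continuum model of acetonitrile.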